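Hydrogen member: `O=[S:7]1(=O)[CH2:4][CH:6]=[CH:9][CH2:5]1>>O=[S:7]=O.[CH2:4]=[CH:6][CH:9]=[CH2:5]`. 4-fluorophenyl member: `O=[S:7]1(=O)[CH2:4][CH:6]=[C:9](c2ccc(F)cc2)[CH2:5]1>>O=[S:7]=O.Fc1ccc([C:9]([CH:6]=[CH2:4])=[CH2:5])cc1`. The two reactions drawn here belong to one class: read from left to right, each is a cheletropic loss of sulfur dioxide from a 3-sulfolene to a diene.

The single change between the two: C9 carries a hydrogen in the hydrogen member and a 4-fluorophenyl group in the 4-fluorophenyl member. Each reactant is a five-membered ring of S7, C4, C6, C9 and C5. S7 is the sulfur, with two oxygens doubly bonded to it and with C4 and C5 as its ring neighbours. C4 and C5 are methylene carbons, and C6 and C9 share the ring's one carbon-carbon double bond. In both members C4-S7 and C5-S7 break, and S7 leaves with its two oxygens. No bond forms between atoms that were apart. Along the carbon chain, C4-C6 rises to a double bond, C9-C5 rises to a double bond, and C6-C9 drops to a single bond. The changed group stands on C9 itself: C9 has no bond to S7, lies next to C5, which loses its bond to S7, and is an end of both C6-C9 and C9-C5. In the 4-fluorophenyl group, the fluorine stands on the benzene carbon opposite the one attached to C9. The products are sulfur dioxide in both members, plus butadiene from the hydrogen member and, from the 4-fluorophenyl member, butadiene bearing the group on C9, one of its two inner carbons.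

The two barriers have one kind of zero: the reactant at its lowest located minimum; the numbers compared are barriers at B3LYP-D3(BJ)/def2-SVP in the gas phase; gaps of 1.0 kcal/mol or less are left uncalled; no structure is optimised anew for the other kind of energy: geometries and harmonic frequencies are those of B3LYP-D3(BJ)/def2-SVP; 298.15 K and 1 atm, ideal gas, are the conditions of the free energies. In electronic energy one finds a barrier of 19.3 kcal/mol for the hydrogen member and of 19.9 kcal/mol for the 4-fluorophenyl member; the gap, 0.6 kcal/mol, is too close to call. In free energy, the hydrogen member has a barrier of 16.6 kcal/mol and the 4-fluorophenyl member one of 17.8 kcal/mol; the gap is 1.2 kcal/mol, and the lower barrier is the hydrogen member's. With the change of the kind of energy the hydrogen member's barrier moves by -2.7 kcal/mol and the 4-fluorophenyl member's by -2.1 kcal/mol; taken as the 4-fluorophenyl member's barrier less the hydrogen member's, the gap is +0.6 kcal/mol in electronic energy and +1.2 kcal/mol in free energy, a move of 0.6 kcal/mol. Taking the counted pairs of the class together, 397 pairs of 293 reactions, the sizes of the moves have these medians: 2.5 kcal/mol for a barrier, 0.4 kcal/mol for a gap; for eight of ten gaps the move is 1.2 kcal/mol or less; among the 225 pairs with a called gap in electronic energy the order is the same in free energy for 179, the other way round for none and too close to call for 46; the count holds this pair too. For a further pair of this class, the gap in electronic energy carries over to free energy as it is, within 1.2 kcal/mol in eight cases of ten; a single barrier is another matter: its median move, 2.5 kcal/mol, is at least twice the gap's, 0.4 kcal/mol; these numbers are on the change of the kind of energy alone, not on how true the harmonic treatment is. With 0.6 kcal/mol, the move of this pair's gap lies within the 1.2 kcal/mol that eight of ten keep; in electronic energy the two are too close to call; in free energy the hydrogen member has the lower barrier.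

How often such an estimate holds was counted on some computed cases of the class; for further cases it may hold less often.

With the geometries unchanged, a better level, ωB97M-V/def2-TZVP, gives electronic barriers of 33.4 kcal/mol for the hydrogen member and 33.9 kcal/mol for the 4-fluorophenyl member.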